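`CO[CH2:9][C@@H:5](C=O)[O:4][C:7](SC)=[S:8]`

C5 carries an aldehyde group and the oxygen O4, which joins it to C7. C7 bears a methyl group on sulfur and the doubly bonded sulfur S8. C9, the neighbour of C5, bears a methoxy group and two hydrogens, one of them H9. The step as drawn is `CO[CH2:9][C@@H:5](C=O)[O:4][C:7](SC)=[S:8]>>CO/[CH:9]=[CH:5]\C=O.CS[C:7](=[O:4])[SH:8]`.

As drawn, from left to right, this step is a Chugaev elimination.

Two bonds break, H9-C9 and C5-O4, and one forms, H9-S8. C9-C5 rises to a double bond, O4-C7 rises to a double bond, and C7-S8 drops to a single bond.

From these structures the forecaster reasoned that a six-membered cyclic arrangement would carry all these changes through a single transition state. It concluded that the path should run in one stage. The forecaster argued that the aldehyde group on C5 would disfavour any positive charge at C5. It reasoned that C5-O4 should therefore stay behind the hydrogen transfer. The forecaster judged that S8 would be a willing acceptor of H9. It expected H9-C9 to change before C5-O4. It expected a transition state roughly midway between reactant and product. The forecaster thought that the cyclic geometry and the stabilised conjugated product should keep the barrier below that of a simple ester pyrolysis.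

The discussion now turns to the calculation. In what follows, energies are given in electronic energy at B3LYP-D3(BJ)/def2-SVP in the gas phase and a barrier is counted from the minimum at the reactant end of the path, unless something else is named. Bond orders are Wiberg bond orders in the IAO basis and charges are IAO charges.

The three bonds to watch are H9-S8, H9-C9 and C5-O4: at 3% of the stretch of the path in which the bonds change, the electronic energy at B3LYP-D3(BJ)/def2-SVP in the gas phase is 22.4 kcal/mol above the minimum at the reactant end of the path, with H9-S8 at 2.27 Å (bond order 0.04), H9-C9 at 1.10 Å (0.89), C5-O4 at 1.57 Å (0.81).

Where does the transition state lie? 52% of the stretch of the path in which the bonds change lies before the transition state. On its position between the two ends, the blind forecast that the transition state would be central holds: early or late is judged here by the bond orders: on average the three forming and breaking bonds have come 41% of their way at the transition state (early under 40%, late over 60%), which makes it central; the place on the way, in per cent of the stretch, is a second measure.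

The height of that saddle point stands at a 46.2 kcal/mol barrier at ωB97M-V/def2-TZVP//B3LYP-D3(BJ)/def2-SVP in the gas phase, in electronic energy, above the minimum at the reactant end of the path. Along the path itself, the calculation finds a 39.4 kcal/mol barrier at B3LYP-D3(BJ)/def2-SVP in the gas phase, in electronic energy, above the minimum at the reactant end of the path. The blind forecast of 33.0 kcal/mol for the barrier in electronic energy above the minimum at the reactant end of the path at B3LYP-D3(BJ)/def2-SVP in the gas phase came out 6.4 kcal/mol too low.

Do the bonds change together or one after the other? The blind forecast that the path would run in one stage holds: along the path the bonds change in one stage.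

And in what sequence do the carbon-hydrogen and carbon-oxygen bonds change? The forecast that H9-C9 would change before C5-O4 along the path does not hold: along the path H9-C9 lags behind C5-O4. Bond by bond, C5-O4 has made half of its change by 42% of the stretch of the path in which the bonds change, H9-C9 has made half of its change by 62% of that stretch, and H9-S8 has made half of its change by 64% of that stretch. For the saddle point itself, at the transition state, C5-O4 is further along than H9-C9.

Then H9-S8 is the bond to look at: at 96% of the stretch of the path in which the bonds change, the electronic energy at B3LYP-D3(BJ)/def2-SVP in the gas phase is 16.6 kcal/mol above the minimum at the reactant end of the path, with H9-S8 at 1.35 Å (bond order 0.90), H9-C9 at 1.89 Å (0.06), C5-O4 at 2.34 Å (0.03). From the point at 96% of that stretch the energy has 22.1 kcal/mol yet to fall to the minimum at the product end of the path. The calculation gives a -5.5 kcal/mol reaction energy at B3LYP-D3(BJ)/def2-SVP in the gas phase, in electronic energy, between the minima at the two ends of the path.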